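Faced with `[O-]c1ccccc1-c1nnc([S@@+:4](Cc2ccccc2)[O-:7])o1.[CH3:2][Cl:5]>>[O-]c1ccccc1-c1nnc([S@@+:4](Cc2ccccc2)[O:7][CH3:2])o1.[Cl-:5]`, the forecaster reasoned that O7 would be a weak nucleophile in spite of the negative charge on its polarised sulfur-oxygen bond.

What happens here is a substitution of halide by an anion.

In the substrate S4 bears O7, a benzyl group and the oxadiazole ring, and a phenolate stands on that ring. In the chloromethane the methyl carbon C2 carries Cl5. The new bond O7-C2 forms, C2-Cl5 breaks and chloride departs.

The forecaster argued that the oxadiazole ring on S4 would withdraw density and reduce that nucleophilicity further. The forecaster thought the phenolate would push some density back and stabilise the developing positive sulfur, but that this effect would be partial because of the distance. It reasoned that the step would create charge separation, with a nascent chloride and a cationic sulfur beside a phenolate that should repel the departing chloride. The forecaster pictured the remote anion softening a process like the attack of a neutral nucleophile on chloromethane. The forecaster concluded that the free-energy barrier would exceed the electronic one through the translational and rotational entropy lost on joining two molecules.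

The step should be clearly uphill, so the transition state should be late. C2-Cl5 should therefore be considerably stretched from its normal length. The forecaster reasoned that a weak nucleophile would bind firmly only once chloride had largely left, and that O7-C2 should be long compared with a finished bond.

OrbMol v2 (a neural network potential) provided both energies and geometries.

Gas-phase free energy (298 K and 1 atm, Grimme's treatment of low modes) is meant, measured from the isolated molecules, unless noted.

How high does the step lie? For the overall change the calculation arrives at a reaction energy of 52.1 kcal/mol between the separate, relaxed molecules of the two sides. The saddle point itself presents a 38.3 kcal/mol barrier. The blind forecast of 36.0 kcal/mol for the barrier came out 2.3 kcal/mol too low. The path was traced from a single starting conformer.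

How far have the electrons and the bonds moved at that saddle point? GFN2-xTB provided charges and Wiberg bond orders. The substrate has given up charge at the transition state, and the chloromethane has taken up charge at the saddle point. The calculation assigns an O7-C2 bond order of 0.48 at the saddle, with a C2-Cl5 bond order of 0.38 and an S4-O7 bond order of 1.49.

The lengths come next. For the bond to chlorine the optimised structures give C2-Cl5 measuring 1.80 Å at the reactant end and a C2-Cl5 distance of 2.44 Å at the saddle. The forecast of 2.30 Å for C2-Cl5 turned out 0.14 Å too short. For the bond to oxygen the corresponding values are an O7-C2 distance of 1.46 Å at the product end and an O7-C2 distance of 1.81 Å in the transition structure. The guess of 1.90 Å for O7-C2 came out 0.09 Å too long. The potential stands in for ωB97M-V/def2-TZVPD.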